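`CC/[CH:7]=[N+:8](/C)[O-:9].CNC(=O)[CH:4]=[CH2:1]>>CC[C@H:7]1[N:8](C)[O:9][C@@H:4](C(=O)NC)[CH2:1]1`

`CC/[CH:7]=[N+:8](/C)[O-:9].COC(=O)[CH:4]=[CH2:1]>>CC[C@@H:7]1[N:8](C)[O:9][C@H:4](C(=O)OC)[CH2:1]1`

The pair shown is made of two reactions of a single class: each time, from left to right as drawn, a 1,3-dipolar cycloaddition of a nitrone to an alkene.

The swap to keep in mind: the carbonyl carbon of the group on C4 carries a methylamino nitrogen in the methylcarbamoyl member and a methoxy oxygen in the methoxycarbonyl member. Left-hand side, each member: first the nitrone, with C7 doubly bonded to N8. C7 carries an ethyl group and a hydrogen; N8 carries a methyl group and O9, with N8 drawn positive and O9 negative. Beside it stands the alkene, with C4 doubly bonded to the methylene end, C1. Right-hand side, each member: one neutral molecule, a five-membered ring running C7, N8, O9, C4, C1. New on the right are C7-C1 and O9-C4, two bonds that form. C7-N8 drops to a single bond, C1-C4 drops to a single bond, and the formal charges on N8 and O9 are gone. Both members make these same changes. Now the group: on the left it sits on C4, an alkene carbon, so directly on an atom whose bonds change. On the right it sits on C4 as well, now a ring carbon bonded to O9 and C1. The swapped atom is further off, one bond past the carbonyl carbon and two bonds from C4.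

At neither level is a structure relaxed again: reactants and products stand as optimised at B3LYP-D3(BJ)/def2-SVP; a difference of 1.0 kcal/mol or less is too close to call; above that, the lower reaction energy is the more negative or less positive one; for both members the reaction energy is taken between the separate, relaxed molecules of the two sides, right-hand side less left-hand side; what is compared throughout is the electronic reaction energy in the gas phase.

The methylcarbamoyl member's reaction energy at M06-2X/def2-TZVP amounts to -34.0 kcal/mol, the methoxycarbonyl member's to -28.4 kcal/mol; the methylcarbamoyl member's reaction energy is the lower of the two, by 5.6 kcal/mol.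

The methylcarbamoyl member has a reaction energy of -35.8 kcal/mol at ωB97M-V/def2-TZVP, the methoxycarbonyl member one of -30.1 kcal/mol; the two differ by 5.7 kcal/mol, with the methylcarbamoyl member the lower.

The difference, the methoxycarbonyl member's reaction energy less the methylcarbamoyl member's, is itself a reaction energy: that of a formal exchange, the methoxycarbonyl member's reaction run forwards and the methylcarbamoyl member's run backwards.

As the level changes, the methylcarbamoyl member's reaction energy shifts by -1.8 kcal/mol, the methoxycarbonyl member's by -1.7 kcal/mol; the difference was +5.6 kcal/mol and becomes +5.7 kcal/mol: a change of 0.1 kcal/mol.

For this class the count runs over 534 pairs, which draw on 643 reactions: by size, reaction energies shift by 1.7 kcal/mol in the median and differences change by 0.3 kcal/mol; eight in ten differences change by no more than 0.6 kcal/mol; for the 381 pairs that can be ranked at M06-2X/def2-TZVP, the ranking at ωB97M-V/def2-TZVP is the same in 357, reversed in none and too close to call in 24; this pair is one of the pairs counted for the class.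

On a further pair from this class, take the difference at ωB97M-V/def2-TZVP to be its value at M06-2X/def2-TZVP: within 0.6 kcal/mol of that value eight times out of ten; of the 381 ranked pairs the ranking survives in 357; one reaction energy alone shifts by 1.7 kcal/mol in the median, at least double the 0.3 kcal/mol of a difference; the 0.6 kcal/mol reflects how the differences scatter, not how accurate either level is.

Held against that rule, this pair's difference changes by 0.1 kcal/mol, within the rule's 0.6 kcal/mol; the methylcarbamoyl member stays the lower member, at M06-2X/def2-TZVP and at ωB97M-V/def2-TZVP.

How often such an estimate holds was counted on some computed cases of the class; for further cases it may hold less often.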